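One bond has to form and two have to break in `COC(OC)[CH2:7][C:2](C)(C)[S@:5](C)=[O:4]>>COC(OC)[CH:7]=[C:2](C)C.C[S:5][OH:4]`: H7-O4 forms, H7-C7 breaks and C2-S5 breaks. On the left, C2 carries two methyl groups, C7 and S5, while S5 carries a methyl group, C2 and O4. C7 carries H7 and links C2 to the carbon that bears the two methoxy groups. On the right, C7-C2 rises to a double bond in `COC([CH:7]=[C:2](C)C)OC`, and S5, O4 and H7 leave as `C[S:5][OH:4]`, where S5-O4 drops to a single bond and O4 is bonded to both S5 and the former H7. The sulfur keeps its methyl group and loses its bond to carbon C2. The step drawn here, read from left to right, is a sulfoxide syn elimination.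

The saddle point and the minima on both sides were optimised at B3LYP-D3(BJ)/def2-SVP, and every other level is a single point on those geometries. How high is the saddle point over the reactant? What is the reaction energy between the separate molecules? How far do these two numbers differ from level to level? What follows is electronic energy at B3LYP-D3(BJ)/def2-SVP in the gas phase, with each barrier counted from the reactant at its lowest located minimum, wherever nothing else is named. For the path from `COC(CC(C)(C)[S@](C)=O)OC`, the calculation finds a barrier of 21.3 kcal/mol in electronic energy above the reactant at its lowest located minimum at B3LYP-D3(BJ)/def2-SVP in the gas phase. For the overall change, it has a reaction energy that comes to 12.8 kcal/mol in electronic energy between the separate, relaxed molecules of the two sides at B3LYP-D3(BJ)/def2-SVP in the gas phase.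

What does a second level give for this saddle point? The next single point uses M06-2X/def2-TZVP, which yields a barrier of 31.5 kcal/mol in electronic energy above the reactant at its lowest located minimum at M06-2X/def2-TZVP//B3LYP-D3(BJ)/def2-SVP in the gas phase. In electronic energy in the gas phase, the change from B3LYP-D3(BJ)/def2-SVP to M06-2X/def2-TZVP//B3LYP-D3(BJ)/def2-SVP raises the barrier, counted from the reactant at its lowest located minimum, by 10.2 kcal/mol. For the two sides of the reaction, this calculation has a reaction energy that comes to 15.1 kcal/mol in electronic energy between the separate, relaxed molecules of the two sides at M06-2X/def2-TZVP//B3LYP-D3(BJ)/def2-SVP in the gas phase.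

And a third level? The single point at ωB97M-V/def2-TZVP yields a barrier of 33.0 kcal/mol in electronic energy above the reactant at its lowest located minimum at ωB97M-V/def2-TZVP//B3LYP-D3(BJ)/def2-SVP in the gas phase. In electronic energy in the gas phase, the change from B3LYP-D3(BJ)/def2-SVP to ωB97M-V/def2-TZVP//B3LYP-D3(BJ)/def2-SVP raises the barrier, counted from the reactant at its lowest located minimum, by 11.7 kcal/mol. For the two sides of the reaction, this last calculation has a reaction energy that comes to 16.8 kcal/mol in electronic energy between the separate, relaxed molecules of the two sides at ωB97M-V/def2-TZVP//B3LYP-D3(BJ)/def2-SVP in the gas phase.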